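Which groups sit on the reacting atoms? In `CO[C:3]#[CH:5]`, a methoxy group stands on C3, and C5, the other end of the triple bond, carries one hydrogen. In `C[BH:7]C`, B7 carries two methyl groups and H7. The whole step as drawn is `CO[C:3]#[CH:5].C[BH:7]C>>CO[C:3](=[CH2:5])[B:7](C)C`.

As drawn, from left to right, this step is a hydroboration of an alkyne by a free monomeric borane, boron and hydrogen adding to one side over four centres.

What stands on the right side? A single molecule, `C=C(OC)B(C)C`, takes up both molecules of the left side.

Which bonds are new, and which are gone? C3-B7 forms and C5-H7 forms, while B7-H7 breaks. H7 passes from B7 to C5. C3-C5 drops to a double bond.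

Which carbon takes which atom? Boron joins C3, the carbon with the methoxy group, and H7 joins C5, the terminal carbon. On the product side, C3 bears oxygen and boron on the same carbon, and C5 is a methylene end with two hydrogens.

The energies are electronic, in the gas phase; reaction energies are differences between the separate, relaxed molecules of the two sides; both levels are run on one set of geometries, from B3LYP-D3(BJ)/def2-SVP.

For this step the calculation gives a reaction energy of -59.0 kcal/mol at B3LYP/def2-SVP and of -64.1 kcal/mol at B3LYP-D3(BJ)/def2-SVP: a shift of -5.1 kcal/mol.

Over 104 counted steps of this class, the shift has its median at -5.3 kcal/mol; -8.0 kcal/mol to -4.2 kcal/mol holds eight of ten; this step is among those counted and lies inside that span.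

For a further step of this class, take 5.3 kcal/mol off its reaction energy at B3LYP/def2-SVP to estimate the one at B3LYP-D3(BJ)/def2-SVP, with a margin of 2.7 kcal/mol, that span's farthest reach from its median; it is the shift's spread that the margin measures: how near either level comes to the true value is another matter.

Applied to this step, the rule turns -59.0 kcal/mol into -64.3 kcal/mol (less 5.3 kcal/mol); the value computed at B3LYP-D3(BJ)/def2-SVP is -64.1 kcal/mol; the difference, 0.2 kcal/mol, is inside the margin.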